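Student: How high is the barrier of this step, and how much does the number differ from level to level?

Tutor: Start with the drawing, `CCC(=O)/[C:1](C)=[S+:4]/[O-:7].CS[CH:5]=[CH2:9]>>CCC(=O)[C@@:1]1(C)[S:4][O:7][CH2:9][C@H:5]1SC`. C1 carries a methyl group and a carbonyl group with an ethyl group on its far side. C1 is double-bonded to S4, which is formally positive and bears O7, formally negative. In the partner, C5 carries the methylthio group and C9 is a methylene end. Two bonds form, C1-C5 and O7-C9. C1-S4 drops to a single bond, and C5-C9 drops to a single bond. The product's ring holds five atoms: C1, S4, O7, C9 and C5.

As drawn, from left to right, this step is a 1,3-dipolar cycloaddition of a sulfine (a thiocarbonyl oxide) to an alkene. This sulfine has two forms, and this step starts from the one with the larger group on carbon across from the oxygen; its barrier and reaction energy count from that form alone.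

The saddle point and the minima on both sides were optimised at B3LYP-D3(BJ)/def2-SVP, and every other level here is a single point on those geometries. At the saddle point the reacting atoms form a ring of five atoms, and the arrangement is endo, with the carbonyl group on C1 s-trans to the reacting C1-S4 double bond. So what is open? How high is the barrier at the geometry's own level, and what is the energy of the whole step? What does each other level give for the same structures?

The level is B3LYP-D3(BJ)/def2-SVP in the gas phase, the energies are given in electronic energy and a barrier is counted from the separated molecules, unless something else is named. The calculation gives a barrier of 9.5 kcal/mol in electronic energy above the separated molecules at B3LYP-D3(BJ)/def2-SVP in the gas phase. For the whole step there is a reaction energy of -37.9 kcal/mol in electronic energy between the separate, relaxed molecules of the two sides at B3LYP-D3(BJ)/def2-SVP in the gas phase.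

Now keep the functional and change the basis set. The saddle point then stands at a barrier of 19.3 kcal/mol in electronic energy above the separated molecules at B3LYP-D3(BJ)/def2-TZVP//B3LYP-D3(BJ)/def2-SVP in the gas phase. The whole step comes to a reaction energy of -19.9 kcal/mol in electronic energy between the separate, relaxed molecules of the two sides at B3LYP-D3(BJ)/def2-TZVP//B3LYP-D3(BJ)/def2-SVP in the gas phase. Set against B3LYP-D3(BJ)/def2-SVP, B3LYP-D3(BJ)/def2-TZVP//B3LYP-D3(BJ)/def2-SVP raises the barrier, counted from the separated molecules, by 9.8 kcal/mol; both barriers are in electronic energy in the gas phase.

Keep that basis set and change the functional. This single point yields a barrier of 18.5 kcal/mol in electronic energy above the separated molecules at PBE0-D3(BJ)/def2-TZVP//B3LYP-D3(BJ)/def2-SVP in the gas phase. For the step as a whole it yields a reaction energy of -28.3 kcal/mol in electronic energy between the separate, relaxed molecules of the two sides at PBE0-D3(BJ)/def2-TZVP//B3LYP-D3(BJ)/def2-SVP in the gas phase. Set against B3LYP-D3(BJ)/def2-SVP, PBE0-D3(BJ)/def2-TZVP//B3LYP-D3(BJ)/def2-SVP raises the barrier, counted from the separated molecules, by 9.0 kcal/mol; both barriers are in electronic energy in the gas phase.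

The last single point differs in both functional and basis set. Here the saddle point has a barrier of 13.3 kcal/mol in electronic energy above the separated molecules at M06-2X/6-31G(d)//B3LYP-D3(BJ)/def2-SVP in the gas phase. The two sides of the step are separated by a reaction energy of -46.6 kcal/mol in electronic energy between the separate, relaxed molecules of the two sides at M06-2X/6-31G(d)//B3LYP-D3(BJ)/def2-SVP in the gas phase. Set against B3LYP-D3(BJ)/def2-SVP, M06-2X/6-31G(d)//B3LYP-D3(BJ)/def2-SVP raises the barrier, counted from the separated molecules, by 3.8 kcal/mol; both barriers are in electronic energy in the gas phase.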